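Which bonds change in the step `C[C@]1(C2CC2)C[C@@H:2]2[N:8]=[N:1][C@H:6]1[CH:4]=[N:9]2>>C[C@]1(C2CC2)C[CH:2]=[N:9][CH:4]=[CH:6]1.[N:1]#[N:8]`, and how high is its barrier?

The reactant `C[C@]1(C2CC2)C[C@H:2]2[N:9]=[CH:4][C@@H:6]1[N:1]=[N:8]2` is a bridged bicycle with C2 and C6 as its bridgeheads, each bearing one hydrogen. Three bridges of two atoms join them: N8 and N1, doubly bonded to each other; N9 and C4, also doubly bonded; and a methylene joined to a quaternary carbon. That quaternary carbon carries a methyl and a cyclopropyl group and stands next to C6, while the methylene stands next to C2. Each pair of bridges closes a six-membered ring. The two bridgeheads differ as drawn: C6 has N1, C4 and the quaternary carbon as neighbours, and C2 has N8, N9 and the methylene.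

The right side of the reaction shows `C[C@@]1(C2CC2)[CH:6]=[CH:4][N:9]=[CH:2]C1` and `[N:1]#[N:8]`, so the whole nitrogen bridge leaves as a nitrogen molecule. The atoms N1, N8, C2, N9, C4 and C6 form a six-membered ring as drawn, and arrows can be pushed round it. C6-N1 breaks and its electron pair stays at C6, where C6-C4 rises to a double bond. The second pair of N9-C4 shifts towards C2: N9-C4 drops to a single bond and C2-N9 rises to a double bond. N8-C2 breaks and its electron pair moves onto nitrogen, where N1-N8 rises to a triple bond. Two bonds break, and the other four changes are changes of order.

What remains is a six-membered ring made of the quaternary carbon, the methylene, C2, N9, C4 and C6. C2 and C6 are stereocentres in the reactant and carry double bonds in the ring product. The methyl and cyclopropyl groups stay on the quaternary carbon, which remains a stereocentre.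

How high is the barrier to this change?

No structure was relaxed in a solvent: each number there rests on single points at the gas-phase geometries and is set against the gas phase; energies are electronic, at B3LYP-D3(BJ)/def2-SVP, the barrier counted from the minimum at the reactant end of the path; 0.5 kcal/mol or less counts as about the same. For this loss of the nitrogen molecule the calculation finds a barrier of 7.2 kcal/mol in the gas phase. In acetonitrile the conductor-like model raises the barrier by 1.7 kcal/mol and SMD raises it by 2.2 kcal/mol. In toluene the conductor-like model raises the barrier by 0.9 kcal/mol and SMD raises it by 1.1 kcal/mol. In the conductor-like model the barrier comes out 0.8 kcal/mol higher in acetonitrile than in toluene. The charges are IAO charges. The labelled atoms are, as drawn, the bridgeheads C2 and C6, the nitrogens N1 and N8 of one bridge, and N9 and C4 of another: C6-N1 and N8-C2 break, C6-C4 rises to a double bond, C2-N9 rises to a double bond, N1-N8 rises to a triple bond, and N9-C4 drops to a single bond. The labelled atoms bear about as much charge, whatever its sign, at the transition state as at the reactant end of the path. Take 100 steps computed alike whose labelled atoms bear about as much charge, signs aside, at the transition state: acetonitrile in the conductor-like model lowers the barrier in 54 of them, leaves it about the same in 33 and raises it in 13; this step is among the 13 with the higher barrier; in SMD acetonitrile raises this step's barrier.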